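`COc1ccc([S@:6](=O)[O:7][C:3](C)(C)[C:8]#[CH:4])cc1`

The ring in which the bonds change has five atoms at the saddle point, S6, O7, C3, C8 and C4, and these atoms belong to this reaction: `COc1ccc([S@:6](=O)[O:7][C:3](C)(C)[C:8]#[CH:4])cc1>>COc1ccc([S@@:6](=O)([CH:4]=[C:8]=[C:3](C)C)=[O:7])cc1`. As drawn, from left to right, this step is a [2,3] rearrangement of a propargyl sulfinate to an allenyl sulfone. In the reactant, S6 is a stereocentre as drawn. It carries a benzene ring with a methoxy group para to the sulfur, one doubly bonded oxygen without a label, and the singly bonded O7. O7 is bonded to C3, a carbon with no hydrogen, whose other three substituents are two methyl groups and the alkyne carbon C8. C8 is joined by a triple bond to C4, the end of the chain, and C4 carries one hydrogen. C4 and S6 have no bond between them in this molecule; the only link between them is the chain of C8, C3 and O7. In the step, C3-O7 breaks and C4-S6 forms as a new bond. O7 stays on the sulfur, and O7-S6 rises to a double bond. C8-C3 rises to a double bond, and C4-C8 drops from a triple to a double bond. The product `COc1ccc([S:6](=O)(=[O:7])[CH:4]=[C:8]=[C:3](C)C)cc1` is a sulfone, with two doubly bonded oxygens on S6, and its new carbon chain is an allene, with the sulfur and a hydrogen on C4 and the two methyl groups on C3. The two barriers are taken from the reactant at its lowest located minimum; one level serves throughout, B3LYP-D3(BJ)/def2-SVP, for geometries and harmonic frequencies too; free energies are for an ideal gas at 1 atm, 298.15 K; in this class one molecule passes through the saddle point. The Gibbs free energy of activation is the electronic barrier plus the changes in zero-point energy and thermal enthalpy, plus the entropy term, which is minus the temperature times the change in entropy. +1.1 kcal/mol: that is the correction of this step, whose barrier is 29.7 kcal/mol in electronic energy and 30.8 kcal/mol in free energy. +1.6 kcal/mol is the median correction over 30 of the class's steps, and 0.0 kcal/mol to +2.3 kcal/mol holds four in five of them; the step told here lies inside that range. Adding 1.6 kcal/mol to the electronic barrier of each of these steps gave the one in free energy to within 1.6 kcal/mol in at least four cases in five: the margin to keep. Applied here the rule yields 31.3 kcal/mol, the calculation 30.8 kcal/mol; that leaves 0.5 kcal/mol, which is inside the margin.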